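On the left of `C[C@H:6]1[O:3][CH:1]=[C:7]1c1ccco1>>C/[CH:6]=[C:7](\c1ccco1)[CH:1]=[O:3]`, a methyl group and a hydrogen sit on C6, a furan ring sits on C7, and C1 carries a hydrogen alone. O3 links C1 and C6. The ring in the starting material has four atoms and holds one double bond. On the right that ring is gone: the molecule is an aldehyde, and its carbon chain carries the methyl group and the furan ring on a new alkene.

Now the bookkeeping. O3-C6 breaks. O3-C1 rises to a double bond, C7-C6 rises to a double bond, and C1-C7 drops to a single bond. That is one bond lost and three changing order, all between atoms already bonded to each other.

The step drawn here, read from left to right, is a four-electron ring opening of a 2H-oxete.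

That leaves some plain questions. How long has O3-C6 grown at the saddle point? Where do the other three bonds stand there? Which end of the breaking bond takes up electrons? How high is the climb, and where does the step finish?

In the starting ring the calculation has O3-C6 at 1.48 Å at the reactant end of the path, and the saddle point has O3-C6 at 2.00 Å at the transition state. Bond orders are Wiberg bond orders in the IAO basis and charges are IAO charges, at B3LYP-D3(BJ)/def2-SVP. On that count, O3-C6 stands at 47% of its change in bond order at the transition state, with a bond order of 0.50 for O3-C6. Across the rest of the ring at that same point, the optimised structure has a bond order of 1.41 for O3-C1, a bond order of 1.18 for C7-C6 and a bond order of 1.42 for C1-C7.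

For the electrons, the oxygen end of the breaking bond carries -0.37 e on O3 at the reactant end of the path and then -0.42 e on O3 at the transition state. The carbon end carries 0.13 e on C6 at the reactant end of the path and then 0.11 e on C6 at the transition state.

Where does the saddle point lie between the two ends of the path? This is a central transition state, and the path runs in one stage.

Now the energy. The level is ωB97M-V/def2-TZVP//B3LYP-D3(BJ)/def2-SVP in the gas phase and the energies are given in free energy (low modes after Grimme, 1 atm), unless something else is named; a barrier is counted from the minimum at the reactant end of the path. The climb from the ring comes out as a 23.4 kcal/mol barrier in free energy (low modes after Grimme, 1 atm) above the minimum at the reactant end of the path at ωB97M-V/def2-TZVP//B3LYP-D3(BJ)/def2-SVP in the gas phase.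

A synthetic chemist picks the solvent, and the next question is what that choice does to the climb. Going from the gas phase to a conductor-like polarizable continuum model of acetonitrile at B3LYP-D3(BJ)/def2-SVP, in electronic energy, lowers the barrier, counted from the minimum at the reactant end of the path, by 1.5 kcal/mol. Going from the gas phase to a conductor-like polarizable continuum model of toluene at B3LYP-D3(BJ)/def2-SVP, in electronic energy, moves the barrier, counted from the minimum at the reactant end of the path, by 0.8 kcal/mol, which counts as about the same.

The path ends at `C/C=C(/C=O)c1ccco1`, with a -22.7 kcal/mol reaction energy in free energy (low modes after Grimme, 1 atm) between the minima at the two ends of the path at ωB97M-V/def2-TZVP//B3LYP-D3(BJ)/def2-SVP in the gas phase.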